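The bonds to be made and broken, named by their atom labels, come from the reaction as drawn: `COC(=O)[C@:4]12[C@@](C)(CO)C[C@H:3]([CH:7]=[N:8]1)[N:6]=[N:9]2>>COC(=O)[C:4]1=[N:8][CH:7]=[CH:3]C[C@]1(C)CO.[N:6]#[N:9]`. The step drawn here, read from left to right, is a retro-Diels-Alder loss of dinitrogen from the bicyclic adduct of an azine and an alkene. The reactant is a bicycle whose two bridgehead carbons, C4 and C3, are linked by three bridges of two atoms each. The first bridge consists of N9 and N6, joined by a nitrogen-nitrogen double bond, with N9 bonded to C4 and N6 bonded to C3. The second bridge runs from C4 through N8 and C7 to C3, with a double bond between C7 and N8. The third bridge runs from C4 through a ring carbon bearing a methyl group and a hydroxymethyl group, and on through a methylene carbon to C3. C4 also carries the methyl ester group and bears no hydrogen, C3 and C7 each bear one hydrogen, and N8 bears none. Two molecules stand on the product side. One is dinitrogen, made up of N6 and N9. The other is a six-membered ring containing one nitrogen atom. In that ring, N8 stands between C4 and C7, and C3 is bonded to C7 and to the methylene carbon. Two bonds break: C4-N9 and N6-C3. The product side holds no bond between atoms that are unbonded in the reactant. C4-N8 rises to a double bond, C3-C7 rises to a double bond, and C7-N8 drops to a single bond. N9-N6 rises to a triple bond. The energies are electronic, in the gas phase; each reaction energy is taken between the separate, relaxed molecules of the two sides; the geometries come from B3LYP-D3(BJ)/def2-SVP and stay the same at both levels. From B3LYP/def2-SVP to B3LYP-D3(BJ)/def2-SVP this step's reaction energy goes from -39.7 kcal/mol to -33.0 kcal/mol; that is a shift of +6.7 kcal/mol. For this class (538 counted steps), the median shift is +5.4 kcal/mol and eight of ten fall between +4.8 kcal/mol and +5.9 kcal/mol; among those counted, this step lies over that span. For a further step in this class, the class's rule gives that step's reaction energy at B3LYP-D3(BJ)/def2-SVP as the one at B3LYP/def2-SVP plus 5.4 kcal/mol, usually to within 0.6 kcal/mol (how far that span reaches from its median); that margin is on the change of level alone. For this step the rule yields -39.7 kcal/mol plus 5.4 kcal/mol, that is -34.3 kcal/mol; the calculation at B3LYP-D3(BJ)/def2-SVP has -33.0 kcal/mol; the difference, 1.3 kcal/mol, is outside the margin.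

How often such an estimate holds was counted on some computed cases of the class; for further cases it may hold less often.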